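How high is the barrier for this step, and what does its transition state look like?

Let us take it the way a forecaster took it before any calculation was open to it. The forecaster could see the structures, the bonds that change, the level and the medium; it could see no energy, no length and no charge. Here is the step as it stood in front of it: `c1cc([C:5]([CH2:4][C:6](=[O:3])[O-:9])=[O:7])ccn1>>[O:3]=[C:6]=[O:9].c1cc([C:5](=[CH2:4])[O-:7])ccn1`. As drawn, from left to right, this step is a loss of carbon dioxide from a beta-keto carboxylate.

Read the left side atom by atom. C6 carries O3 and O9, and the negative charge is drawn on O9. C4 is a methylene carbon that joins C6 to C5. C5 carries O7 as a ketone oxygen and is bonded to a six-membered ring with one nitrogen, attached at the ring carbon opposite that nitrogen. Now the right side. C6, O3 and O9 leave as carbon dioxide. The other fragment keeps the ring, and its negative charge is drawn on O7. One bond is drawn as breaking, C6-C4. In the drawing, O9-C6 rises to a double bond, C4-C5 rises to a double bond, and C5-O7 drops to a single bond.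

What might someone make of that with no computer at hand? The forecaster reasoned that the ketone group on C5 would be the essential acceptor. It expected the electron pair left on C4 to flow into that carbonyl as C6-C4 stretched. The forecaster thought the ring nitrogen would make the carbonyl a somewhat better acceptor. The forecaster assumed carbon dioxide would be a good fragment to lose. From this assisted bond breaking it guessed a figure for the barrier. It expected C6-C4 to be stretched past its equilibrium length at the transition state, with C4-C5 shortening toward a double bond. The forecaster judged that this stretching and charge transfer would put the transition state past the midpoint, so the transition state would be late.

Now we can open the calculation and go through those items one at a time, beginning with the kind of point we are looking at. The saddle point has a single imaginary frequency of 299i cm-1, and the path runs in one stage. Take the breaking bond next: the optimised geometries have C6-C4 measuring 1.56 Å at the reactant end of the path and C6-C4 measuring 2.46 Å at the transition state. The forecast of 2.05 Å for C6-C4 turned out 0.41 Å too short.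

That brings us to your question about height, and it needs a convention: unless the sentence names something else, read every energy as electronic energy at ωB97M-V/def2-TZVP on geometries from B3LYP-D3(BJ)/ma-def2-SVP (with p functions on hydrogen) in a conductor-like polarizable continuum model of water and every barrier as measured from the minimum at the reactant end of the path; the geometries were optimised in that medium too. The climb comes out as a barrier of 21.6 kcal/mol at ωB97M-V/def2-TZVP//B3LYP-D3(BJ)/ma-def2-SVP (with p functions on hydrogen) in a conductor-like polarizable continuum model of water, in electronic energy, above the minimum at the reactant end of the path. The blind forecast of 23.0 kcal/mol for the barrier in electronic energy above the minimum at the reactant end of the path at ωB97M-V/def2-TZVP//B3LYP-D3(BJ)/ma-def2-SVP (with p functions on hydrogen) in a conductor-like polarizable continuum model of water turned out 1.4 kcal/mol too high, which counts as a hit. The step as a whole comes with a 17.4 kcal/mol reaction energy at ωB97M-V/def2-TZVP//B3LYP-D3(BJ)/ma-def2-SVP (with p functions on hydrogen) in a conductor-like polarizable continuum model of water, in electronic energy, between the minima at the two ends of the path.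

Your second question needs a convention of its own: by bond order is meant the Wiberg bond order in the IAO basis, by charge the IAO charge, at B3LYP-D3(BJ)/ma-def2-SVP (with p functions on hydrogen). Charges come next, and each needs its partner from the other end of the path. The departing carbon shows C6 with a charge of 0.52 e at the reactant end of the path and C6 with a charge of 0.66 e at the transition state. The methylene carbon shows C4 with a charge of -0.37 e at the reactant end of the path and C4 with a charge of -0.51 e at the transition state. Then the bonds around the break. The saddle point shows a C6-C4 bond order of 0.16, next to a C4-C5 bond order of 1.46 and a C5-O7 bond order of 1.41. On the departing carbon, the two oxygens show an O9-C6 bond order of 1.83 and an O3-C6 bond order of 1.84. C6-C4 stands at 82% of its change in bond order. The blind forecast that the transition state would be late holds: the transition state is late.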